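How high is the barrier of the step `c1c(cnc2c1N(CC2(C)C)C(CN1[C@@H](Cn2nc[c:6]([F:7])c2)CN[C@H](C)C1)=O)Cc1ccccc1.C(C)(C)[O-:4]>>O=C(N1CC(c2c1cc(cn2)Cc1ccccc1)(C)C)CN1[C@@H](Cn2c[c:6]([O:4]C(C)C)cn2)CN[C@H](C)C1.[F-:7]`, and how long are C6-O4 and C6-F7 at its transition state?

The forecaster thought that the fluorine-bearing carbon C6 was the most electron-rich ring position of an already electron-rich pyrazole. It reasoned that negative charge arriving on attack could not spread well onto the ring nitrogens. It also reasoned that no nitro, cyano or carbonyl group on the ring would help to carry that charge. The forecaster assumed that fluorine would help only a little by making C6 electropositive. It expected a naked alkoxide to be very reactive in the gas phase. The forecaster expected the alkoxide to bind strongly to the ring amine hydrogen, to acidic sites next to the amide and to the pyrazole hydrogens. It argued that much of this binding would have to be given up as the oxygen moved onto C6 and the charge became diffuse. It assumed that the departing fluoride could keep some contact with nearby hydrogens. The forecaster judged the barrier from these points.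

For the geometry, the forecaster reasoned that fluoride and isopropoxide would have similar intrinsic basicity in the gas phase. It pictured a fairly central transition state. There C6-F7 should be stretched, and C6-O4 should be nearly formed though long.

The change drawn is an attack by an anionic nucleophile on a halogen-bearing aromatic carbon. As drawn, C6-O4 forms and C6-F7 breaks, and F7 leaves as fluoride.

The neural network potential OrbMol v2 supplied both energies and geometries. Counting starts at the two partners' complex, in gas-phase electronic energy. The step has a 29.5 kcal/mol barrier, and the blind guess of 30.0 kcal/mol for the barrier ended up 0.5 kcal/mol too high. For the whole step the calculation returns a reaction energy of -29.2 kcal/mol, between the minima at either end, the products lying together as one complex. A single arrangement and conformer of the partners was followed, and a lower one may exist.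

How far have the two bonds changed at the saddle point? GFN2-xTB supplied charges and Wiberg bond orders. The two bonds stand at a C6-O4 bond order of 0.40 in the transition state and a C6-F7 bond order of 0.90.

Now the lengths. The bond to fluorine shows C6-F7 measuring 1.35 Å at the path's start. Next to that stands C6-F7 measuring 1.38 Å at the transition state; the guess of 1.72 Å for C6-F7 lay 0.34 Å too long. For the bond to oxygen the computed structures give a C6-O4 length of 1.35 Å at the product end. Opposite that figure stands C6-O4 measuring 1.85 Å in the transition structure, and the forecast of 1.80 Å for C6-O4 was 0.05 Å too short. The potential was fitted to ωB97M-V/def2-TZVPD. To match DFT on steps of this kind, the energy of the saddle point was lowered by three tenths of a kcal/mol.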